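Notes for later, on one reaction in four versions, written while the drawings are fresh.

Start with the chloro member as drawn: `Cl[c:7]1o[cH:6][cH:4][cH:9]1.CC(=O)OC[CH:2]=[O:1]>>CC(=O)OC[C@@H:2]1[C@:7]2(Cl)O[C@@H:6]([CH:4]=[CH:9]2)[O:1]1`. Read it atom by atom. The five-membered ring holds C7, C9, C4, C6 and a ring oxygen. C7 and C6 are the two carbons bonded to that ring oxygen, and they are the two ring carbons that react. C7 carries the chlorine, C6 carries a hydrogen. C9 and C4 are the two inner carbons, with C9 bonded to C7 and C4 bonded to C6, and each of them carries a hydrogen. The partner is `CC(=O)OC[CH:2]=[O:1]`: C2 is the aldehyde carbon, O1 is its oxygen, and C2 also carries the acetoxymethyl group. The group of interest therefore sits directly on a reacting atom, and the acetoxymethyl group sits directly on the carbon that C7 meets.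

Now what all four share. Two bonds form in every member: C7-C2 and C6-O1. Around them the drawn double bonds shift: C7-C9 drops to a single bond, C4-C6 drops to a single bond, C9-C4 rises to a double bond, and C2-O1 drops to a single bond. At the transition state the reacting atoms make up a ring of six atoms: C7, C9, C4, C6, O1 and C2. In the drawn product the old ring oxygen still links C7 and C6, now as a bridge, and C7 ends up bonded to four atoms.

What changes is the group on C7, and the partner stays the same aldehyde. The four ring compounds, in the order I want to keep: `Cl[c:7]1o[cH:6][cH:4][cH:9]1` for chloro, `CO[c:7]1o[cH:6][cH:4][cH:9]1` for methoxy, `Br[c:7]1o[cH:6][cH:4][cH:9]1` for bromo and `CS[c:7]1o[cH:6][cH:4][cH:9]1` for methylthio. Two pairs fall out of the drawings. In chloro and bromo a single halogen atom is bonded to C7 and the group ends there. In methoxy and methylthio the atom on C7 is oxygen or sulfur, and that atom carries a methyl group in turn. The methoxy member also has two oxygens bonded to C7, the ring oxygen and the one of its group. Of the two new bonds, C7-C2 has the varied group on one of its atoms, while C6-O1 has a hydrogen-bearing carbon at that place in all four.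

What is open: How high is the barrier for each group? Do chloro and bromo stand together, and do methoxy and methylthio? Does the group on C7 show up anywhere besides the barrier, say in the overall energy of the reaction or in the structure at the saddle point?

Energies come next, with the convention noted once: the level is ωB97M-V/def2-TZVP//B3LYP-D3(BJ)/def2-SVP in the gas phase, the energies are given in electronic energy and a barrier is counted from the separated molecules, unless something else is named. The members are compared by their exo transition states, and the endo ones are left out. In the calculation, in rising order of the barrier in electronic energy above the separated molecules at ωB97M-V/def2-TZVP//B3LYP-D3(BJ)/def2-SVP in the gas phase: the methoxy member, 24.6 kcal/mol, and the bromo member, 24.9 kcal/mol, and the methylthio member, 24.9 kcal/mol, and the chloro member, 25.0 kcal/mol, about the same. That leaves a range of 0.4 kcal/mol between the lowest and the highest value of the barrier in electronic energy above the separated molecules at ωB97M-V/def2-TZVP//B3LYP-D3(BJ)/def2-SVP in the gas phase in the series.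

Does the overall energy of the reaction change from group to group? Going through the drawings in my order, the calculation assigns a reaction energy for the chloro member of -1.5 kcal/mol in electronic energy between the separate, relaxed molecules of the two sides at ωB97M-V/def2-TZVP//B3LYP-D3(BJ)/def2-SVP in the gas phase. Next comes a reaction energy for the methoxy member of -2.6 kcal/mol in electronic energy between the separate, relaxed molecules of the two sides at ωB97M-V/def2-TZVP//B3LYP-D3(BJ)/def2-SVP in the gas phase. Then there is a reaction energy for the bromo member of -1.4 kcal/mol in electronic energy between the separate, relaxed molecules of the two sides at ωB97M-V/def2-TZVP//B3LYP-D3(BJ)/def2-SVP in the gas phase. I also note a reaction energy for the methylthio member of -1.8 kcal/mol in electronic energy between the separate, relaxed molecules of the two sides at ωB97M-V/def2-TZVP//B3LYP-D3(BJ)/def2-SVP in the gas phase.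

Now the structures at the saddle point, with a convention for those too: by bond order is meant the Wiberg bond order in the IAO basis, by charge the IAO charge, at B3LYP-D3(BJ)/def2-SVP. Where does the saddle point stand along the path? The transition state is central in all four members. What do the two new bonds look like there? The optimised structures have lengths of 1.95 Å for C7-C2 and 1.98 Å for C6-O1 at the transition state of the chloro member and lengths of 1.93 Å for C7-C2 and 1.95 Å for C6-O1 at the transition state of the methoxy member. Alongside these stand lengths of 1.95 Å for C7-C2 and 1.97 Å for C6-O1 at the transition state of the bromo member and lengths of 1.94 Å for C7-C2 and 1.93 Å for C6-O1 at the transition state of the methylthio member.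

On to the atoms of those bonds, one atom at a time. C2 is the partner's carbon, the atom that meets C7. What charge does it carry at the saddle point? In rising order of the charge on C2 at the transition state: the methoxy member, 0.08 e, and the methylthio member, 0.10 e, about the same; the bromo member, 0.13 e, and the chloro member, 0.13 e, about the same.

C7 is next, the atom that bears the varied group. What does it carry in each member? The calculation finds C7 with a charge of 0.13 e at the transition state of the chloro member and C7 with a charge of 0.35 e at the transition state of the methoxy member. For the other two pairs of drawings I have C7 with a charge of 0.07 e at the transition state of the bromo member and C7 with a charge of 0.05 e at the transition state of the methylthio member.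

Then the other new bond, the one between C6 and O1. What charge sits on each of its two atoms? On the ring side there is C6 with a charge of 0.18 e at the transition state of the chloro member and C6 with a charge of 0.17 e at the transition state of the methoxy member. With these go C6 with a charge of 0.18 e at the transition state of the bromo member and C6 with a charge of 0.18 e at the transition state of the methylthio member. On the aldehyde side there is O1 with a charge of -0.47 e at the transition state of the chloro member and O1 with a charge of -0.47 e at the transition state of the methoxy member. With these go O1 with a charge of -0.47 e at the transition state of the bromo member and O1 with a charge of -0.47 e at the transition state of the methylthio member.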